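Two bonds have to form in `C[N-:5][N+:1]#[C:3]C1CCCC1.N#CC[N:4]=[CH2:8]>>C[N:5]1[N:1]=[C:3](C2CCCC2)[N:4](CC#N)[CH2:8]1`: C3-N4 and N5-C8. I read the partners off the drawing. C3 bears the cyclopentyl ring and is joined to N1. N5 bears the methyl group and the negative charge, and N1 bears the positive charge. N4 is the imine nitrogen with the cyanomethyl group, and C8 is its methylene end. N4-C8 drops to a single bond. C3-N1 is drawn triple on the left and double on the right. No atom leaves either partner. N5 stays bonded to N1, so N5, N1, C3, N4 and C8 close a ring of five atoms, and the product carries no formal charges.

The step drawn here, read from left to right, is a 1,3-dipolar cycloaddition of a nitrile imine to an imine.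

I have two questions. How high is the barrier to this ring? How far does that number differ from level to level?

I start with the level that found the structures. The saddle point and the minima on both sides were optimised at B3LYP-D3(BJ)/def2-SVP, in the gas phase. Each further level is a single point on those geometries. Now I need an energy. Unless something else is named, barriers are counted from the complex of the two partners and given in electronic energy, in the gas phase, at B3LYP-D3(BJ)/def2-SVP. For the saddle point, the calculation finds a 4.8 kcal/mol barrier at B3LYP-D3(BJ)/def2-SVP in the gas phase, in electronic energy, above the complex of the two partners. For the whole path from the complex to the ring, I take a -55.5 kcal/mol reaction energy at B3LYP-D3(BJ)/def2-SVP in the gas phase, in electronic energy, between the minima at the two ends of the path.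

Next comes B3LYP-D3(BJ)/6-31G(d), a change of basis set alone. The single point on the saddle point yields a 4.3 kcal/mol barrier at B3LYP-D3(BJ)/6-31G(d)//B3LYP-D3(BJ)/def2-SVP in the gas phase, in electronic energy, above the complex of the two partners. The ring closure comes out with a -54.1 kcal/mol reaction energy at B3LYP-D3(BJ)/6-31G(d)//B3LYP-D3(BJ)/def2-SVP in the gas phase, in electronic energy, between the minima at the two ends of the path. I note the shift for the barrier: from B3LYP-D3(BJ)/def2-SVP to B3LYP-D3(BJ)/6-31G(d)//B3LYP-D3(BJ)/def2-SVP the barrier, counted from the complex of the two partners, moves by 0.5 kcal/mol: the two values count as about the same; both barriers are in electronic energy in the gas phase.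

Then I turn to another functional with its own basis set, ωB97M-V/def2-TZVP. On the saddle point, I now have a 6.9 kcal/mol barrier at ωB97M-V/def2-TZVP//B3LYP-D3(BJ)/def2-SVP in the gas phase, in electronic energy, above the complex of the two partners. For the two ends of the path, I write down a -61.0 kcal/mol reaction energy at ωB97M-V/def2-TZVP//B3LYP-D3(BJ)/def2-SVP in the gas phase, in electronic energy, between the minima at the two ends of the path. That leaves the shift for this barrier: from B3LYP-D3(BJ)/def2-SVP to ωB97M-V/def2-TZVP//B3LYP-D3(BJ)/def2-SVP the barrier, counted from the complex of the two partners, rises by 2.1 kcal/mol; both barriers are in electronic energy in the gas phase.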